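`CC(=O)[C:1]#[N+:7][O-:3].C1COC([C:2]#[N:4])O1`

Which bonds are new and which are gone when the two molecules of this step become one?

The ring in which the bonds change has five atoms, C1, N7, O3, C2 and N4, labelled in the reaction as drawn: `CC(=O)[C:1]#[N+:7][O-:3].C1COC([C:2]#[N:4])O1>>CC(=O)[c:1]1[n:7][o:3][c:2](C2OCCO2)[n:4]1`. The step drawn here, read from left to right, is a 1,3-dipolar cycloaddition of a nitrile oxide to a cyano group.

The molecule on the left, `CC(=O)[C:1]#[N+:7][O-:3]`, holds the chain C1, N7, O3. C1 is triple-bonded to N7, N7 carries a formal positive charge, and O3, singly bonded to N7, carries a formal negative charge. An acetyl group stands on C1. The partner, `[N:4]#[C:2]C1OCCO1`, brings the cyano group, with C2 triple-bonded to N4. On C2 stands a dioxolane ring, attached through the ring carbon that lies between its two oxygens. The product, `CC(=O)c1noc(C2OCCO2)n1`, is one neutral molecule whose new ring is an oxadiazole.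

Two bonds are new. C1-N4 forms between the carbon end of the nitrile oxide and the nitrogen of the cyano group. O3-C2 forms between the oxygen end of the nitrile oxide and the cyano carbon. No bond breaks outright. C1-N7 drops to a double bond in the ring, and N4-C2 drops to a double bond as well. The formal charges on N7 and O3 are gone on the product side.

Both reaction energies are differences between the separate, relaxed molecules of the two sides, product side less reactant side; energies, geometries and harmonic frequencies alike come from B3LYP-D3(BJ)/def2-SVP, gas phase; throughout this class two molecules become one; 298.15 K, every species an ideal gas at 1 atm. This step's reaction energy: -56.4 kcal/mol in electronic energy, -38.7 kcal/mol in free energy; the correction is +17.7 kcal/mol. +14.9 kcal/mol is the entropy term by itself: two freely moving molecules have become one, which trades translation and rotation for vibration; beside the entropy term stands +2.8 kcal/mol of zero-point energy and thermal enthalpy. For the 22,021 computed steps of whatever class in which two molecules become one, the largest with 28 non-hydrogen atoms, the median correction is +18.1 kcal/mol, four in five from +16.1 kcal/mol to +19.7 kcal/mol; where no class is known, add 18.1 kcal/mol to the electronic reaction energy and keep a margin of 2.0 kcal/mol. That margin comes from the classes counted, most of them cycloadditions, and does not hold for every class: many steps that join two molecules add only about 15 kcal/mol. Within the class, over 66 counted steps, the correction has its median at +17.4 kcal/mol; +16.2 kcal/mol to +18.4 kcal/mol holds four of five; the step told here stands inside that range. For a further step of the class: add 17.4 kcal/mol to its electronic reaction energy to obtain the one in free energy; margin 1.2 kcal/mol (how far that range reaches from its median); the two margins come from how far the corrections scatter; the error of the level itself is in neither. On this step the coarser rule gives -38.3 kcal/mol against -38.7 kcal/mol computed: 0.4 kcal/mol apart, inside the coarser rule's margin of 2.0 kcal/mol. Worked with the class's median, -56.4 kcal/mol plus 17.4 kcal/mol comes to -39.0 kcal/mol, 0.3 kcal/mol from the computed -38.7 kcal/mol, inside the class's margin of 1.2 kcal/mol; of the two the class's rule lands nearer.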